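Take the drawing first: `c1cc(ccc1C[N:3]1[C@H](C(=O)NO)CCC1)-c1ccccc1.[CH3:5][Br:1]>>O=C(NO)[C@@H]1CCC[N@@+:3]1(Cc1ccc(-c2ccccc2)cc1)[CH3:5].[Br-:1]`. The substrate holds a five-membered ring with one nitrogen in it. That nitrogen is N3, and it carries three carbons: two in the ring and the methylene of a biphenylmethyl group. One of its ring neighbours bears a hydroxamic acid group. In the bromomethane, C5 carries three hydrogens and Br1. In the product, N3 has four carbons on it and a formal positive charge, and Br1 stands alone as bromide. So N3-C5 forms and C5-Br1 breaks. In kind, the step is a substitution of halide by a tertiary amine.

A chemist wants one figure from a result like this, but three plain questions come up. How high does the barrier lie? What becomes of that figure when the kind of energy changes? And where does the count begin?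

For the answers, values are gas-phase electronic energy, counted from the separate molecules, if nothing else is said. The geometries and energies were computed with OrbMol v2, which is a neural network potential. The bare figure for the saddle point is a barrier of 23.2 kcal/mol in electronic energy above the isolated molecules. The barrier comes from one starting conformer.

Now for the second question, and free energy. The treatment of low modes after Grimme gives each vibration an entropy between that of a harmonic oscillator and that of a free rotor, with a soft vibration near the rotor and a stiff one near the oscillator, while zero-point energy and enthalpy stay harmonic. On the scale of free energy (low modes treated after Grimme, at 298 K and 1 atm), the barrier counted from the separate molecules is 13.7 kcal/mol higher than in electronic energy. The saddle point then stands at a barrier of 36.9 kcal/mol in free energy above the separate molecules.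

That leaves the third question. So far the count has taken the two molecules apart. What about the two lying together as one pair? In electronic energy, that count gives a barrier of 26.1 kcal/mol in electronic energy above the two partners' complex. From the partners' complex the electronic barrier is 2.9 kcal/mol higher than from the isolated molecules. In free energy, the same count gives a barrier of 29.3 kcal/mol in free energy above the two partners' complex. The potential stands in for ωB97M-V with def2-TZVPD.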